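`Fc1ccccc1/[CH:7]=[CH:6]/[CH2:4][S:9][C:1]#[N:8]>>Fc1ccccc1[C@@H:7]([N:8]=[C:1]=[S:9])[CH:6]=[CH2:4]`

`C/[CH:7]=[CH:6]/[CH2:4][S:9][C:1]#[N:8]>>C[C@@H:7]([CH:6]=[CH2:4])[N:8]=[C:1]=[S:9]`

The two reactions drawn here belong to one class: read from left to right, each is a [3,3]-sigmatropic rearrangement of an allylic cyanate or thiocyanate to an isocyanate or isothiocyanate.

The single change between the two structures is the group on C7: the 2-fluorophenyl member has a benzene ring there, joined through one ring carbon and with fluorine on the neighbouring ring carbon, and the methyl member has a methyl group. Everything else is drawn alike. Each starting molecule has a three-carbon allyl chain, C4, C6 and C7, with a double bond between C6 and C7. C4 is a methylene carbon bonded to sulfur S9, and S9 carries the cyano group, C1 triple-bonded to N8. In both members N8-C7 forms and S9-C4 breaks. In the chain, C6-C7 drops to a single bond and C4-C6 rises to a double bond. In the cyano part, C1-S9 rises to a double bond and the triple bond N8-C1 becomes a double bond. The reacting atoms form a ring of six atoms: N8, C1, S9, C4, C6 and C7. The changed group sits directly on C7, an atom that gains a bond. The products are isothiocyanates: N8, C1 and S9 stand in a row, N8 is bonded to C7, and C7 also bears its group, one hydrogen and a vinyl group, C6 double-bonded to the methylene end C4.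

For either member a barrier is the height above the reactant at its lowest located minimum; both kinds of energy rest on the geometries computed at B3LYP-D3(BJ)/def2-SVP, and the harmonic frequencies are computed there too; the barriers are told at B3LYP-D3(BJ)/def2-SVP, in the gas phase, all of them; a gap is called only where it is larger than 1.0 kcal/mol; zero-point-corrected means that the zero-point energy of the harmonic vibrations is added to the electronic energy.

In electronic energy the barrier is 18.1 kcal/mol for the 2-fluorophenyl member and 16.9 kcal/mol for the methyl member; between the two lies a gap of 1.2 kcal/mol, the methyl member being the lower.

In the zero-point-corrected energy, the 2-fluorophenyl member has a barrier of 17.4 kcal/mol and the methyl member one of 16.5 kcal/mol: the two lie 0.9 kcal/mol apart, too close to call.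

The 2-fluorophenyl member's barrier moves by -0.7 kcal/mol from electronic energy to the zero-point-corrected energy, the methyl member's by -0.4 kcal/mol; the gap between the two, counted as the methyl member's barrier less the 2-fluorophenyl member's, changes from -1.2 kcal/mol to -0.9 kcal/mol, by 0.3 kcal/mol.

With 206 pairs of 148 reactions of this class counted, the median size of a barrier's move is 1.1 kcal/mol, that of a gap's move 0.2 kcal/mol; 0.3 kcal/mol or less holds for eight of ten gaps; where the gap is called in electronic energy, in 141 pairs, the order holds in the zero-point-corrected energy in 138, turns in none and is too close to call in 3; this pair is one of those counted.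

With a further pair of the class in view, carry the gap over from electronic energy to the zero-point-corrected energy unchanged and allow 0.3 kcal/mol, which covers eight cases of ten; a barrier by itself moves by 1.1 kcal/mol in the median, at least twice as far as a gap (0.2 kcal/mol); these numbers leave aside how near the harmonic treatment comes to the truth.

Worked on this pair: a move of 0.3 kcal/mol, within the 0.3 kcal/mol that eight of ten keep; the order of the two is called in electronic energy and too close to call in the zero-point-corrected energy.

How often such an estimate holds was counted on some computed cases of the class; for further cases it may hold less often.

On the same geometries the more reliable ωB97M-V/def2-TZVP gives electronic barriers of 26.5 kcal/mol for the 2-fluorophenyl member and 25.2 kcal/mol for the methyl member.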